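A: On seeing `[H]/N=C\[N:2]([CH3:3])[CH:1](C)/[N:6]=[N:8]/[H]`, the forecaster thought of a retro-ene fragmentation through a ring of six reacting atoms. It reasoned that H3 would travel from C3 to N8 while the link between C1 and N2 gives way.

B: What leaves the ring at the end?

A: Two molecules, `[H]/N=C\[N:2]=[CH2:3]` and `C/[CH:1]=[N:6]/[NH2:8]`. As drawn, N8-H3 forms, H3-C3 breaks and C1-N2 breaks. C3-N2 rises to a double bond, C1-N6 rises to a double bond, and N8-N6 drops to a single bond.

B: How did the forecaster get from that to a height?

A: The forecaster reasoned that the lone pair on N2 would feed the growing double bond to C3, so that C3 should give up its hydrogen readily. It thought that the lone pair on N8 would be well placed to take the hydrogen. The forecaster judged that the change from the azo form to the hydrazone form should be favourable. It also assumed that the bond from C1 to N2 would not be especially strong. The forecaster concluded that the barrier should lie under what an all-carbon retro-ene step would need.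

B: And the geometry?

A: The forecaster pictured the hydrogen roughly midway between donor and acceptor, and it expected both of its contacts to be stretched to intermediate lengths. It argued that the two new double bonds would be balanced against the two bonds to be broken, so the saddle point should be central.

B: Then the calculation. Where does H3 sit at the saddle point?

A: On the acceptor side the optimised structure has an N8-H3 distance of 1.06 Å at the transition state, beside an N8-H3 distance of 1.02 Å at the product end of the path. The blind forecast of 1.38 Å for N8-H3 at the transition state is 0.32 Å longer than the calculated value.

B: And the contact to the carbon it leaves?

A: That bond starts with an H3-C3 distance of 1.11 Å at the reactant end of the path, and the saddle point shows an H3-C3 distance of 1.92 Å at the transition state. For this distance, the forecast of 1.33 Å for H3-C3 is 0.59 Å shorter than the calculated value.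

B: What about the heavy-atom bond that has to go?

A: The computed geometries show a C1-N2 distance of 1.45 Å at the reactant end of the path and a C1-N2 distance of 1.71 Å at the transition state.

B: Lengths are one measure. How far along are the bonds electronically?

A: A convention to begin with: bond orders are Wiberg bond orders in the IAO basis and charges are IAO charges, at B3LYP-D3(BJ)/def2-SVP. By that measure N8-H3 has made 90% of its change in bond order at the transition state, and H3-C3 has made 89% of its change in bond order.

B: And C1-N2?

A: C1-N2 has made 37% of its change in bond order. In the same analysis the bond order of C1-N2 at the transition state, 0.63, is larger than that of H3-C3, 0.10.

B: Do the bonds that only change order say something?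

A: They stand at a C3-N2 bond order of 1.46 at the transition state, a C1-N6 bond order of 1.27 and an N8-N6 bond order of 1.23.

B: Is there a sequence along the path?

A: Along the path H3-C3 changes before C1-N2, and along the path C1-N2 lags behind N8-H3. For all that, the path has a single stage.

B: Does H3 carry charge while it crosses?

A: The analysis puts 0.12 e on H3 at the reactant end of the path and 0.21 e on H3 at the transition state. On the receiving nitrogen it finds -0.27 e on N8 at the reactant end of the path and -0.33 e on N8 at the transition state.

B: Where does that place the saddle point overall?

A: On average the three forming and breaking bonds stand at 72% of their change in bond order. On its position, the blind forecast that the transition state would be central does not hold: the transition state is late.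

B: Now the energies. Under which convention?

A: Throughout, the level is ωB97M-V/def2-TZVP//B3LYP-D3(BJ)/def2-SVP in the gas phase and the energies are given in electronic energy, unless something else is named; a barrier is counted from the minimum at the reactant end of the path. The fragmentation comes with a reaction energy in electronic energy between the minima at the two ends of the path at ωB97M-V/def2-TZVP//B3LYP-D3(BJ)/def2-SVP in the gas phase that comes to 17.2 kcal/mol.

B: And the height of the climb?

A: The calculation gives a barrier of 47.4 kcal/mol in electronic energy above the minimum at the reactant end of the path at ωB97M-V/def2-TZVP//B3LYP-D3(BJ)/def2-SVP in the gas phase. The blind forecast of 38.0 kcal/mol for the barrier in electronic energy above the minimum at the reactant end of the path at ωB97M-V/def2-TZVP//B3LYP-D3(BJ)/def2-SVP in the gas phase lies 9.4 kcal/mol under the calculated value.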